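I start with the ring. `C[c:3]1[n:6][n:7][n:9](-c2ccccc2-c2ccoc2)[n:8]1` holds a five-membered ring of C3, N6, N7, N9 and N8. A methyl group sits on C3. An aryl ring sits on N9, and that ring carries a furyl group next to its link to N9. N8 stands between the two substituted atoms. N6 and N7 sit on the other side and carry no group.

Now the step as drawn: `C[c:3]1[n:6][n:7][n:9](-c2ccccc2-c2ccoc2)[n:8]1>>C[C:3]#[N+:8][N-:9]c1ccccc1-c1ccoc1.[N:6]#[N:7]`. As drawn, from left to right, this step is a loss of dinitrogen from a 2-substituted tetrazole to a nitrile imine.

I read the bonds off. Two bonds break, C3-N6 and N9-N7. N6 and N7 leave as dinitrogen. C3, N8 and N9 stay in one chain. The drawing puts a formal positive charge on N8 and a formal negative charge on N9.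

What would one expect from this? The forecaster reasoned that the triple bond of dinitrogen would drive the step. It reasoned that the lost ring stabilization and a high-energy dipole would be the price. The forecaster thought that the methyl group on C3 would do little. It thought that the aryl ring on N9 could spread the developing negative charge somewhat. The forecaster inferred a figure for the barrier from that balance. The forecaster argued that N9-N7 should be weaker than C3-N6. It expected N9-N7 to stretch first and C3-N6 to follow. It expected one concerted passage through one transition state with no intermediate. The forecaster reasoned that a roughly thermoneutral step should place that transition state near the middle of the path.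

Now I walk the path. The bond orders are of Wiberg's kind, in the IAO basis and the charges are IAO charges. What follows is electronic energy at B3LYP-D3(BJ)/def2-SVP in the gas phase, with each barrier counted from the minimum at the reactant end of the path, wherever nothing else is named.

I look at C3-N6 and N9-N7 on the way up. At 24% of the stretch of the path in which the bonds change, the electronic energy at B3LYP-D3(BJ)/def2-SVP in the gas phase is 23.6 kcal/mol above the minimum at the reactant end of the path, with C3-N6 at 1.40 Å (bond order 1.15), N9-N7 at 1.78 Å (0.76).

Do the two ring bonds go at once or one after the other? The blind forecast that N9-N7 would change before C3-N6 along the path holds: along the path N9-N7 changes before C3-N6. In the calculation, N9-N7 has made half of its change by 32% of the stretch of the path in which the bonds change, and C3-N6 has made half of its change by 55% of that stretch. The blind forecast that the path would run in one stage holds: along the path the bonds change in one stage.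

Where does the transition state lie? 60% of the stretch of the path in which the bonds change lies before the transition state. The blind forecast that the transition state would be central does not hold: early or late is judged here by the bond orders: on average the two breaking bonds have come 68% of their way at the transition state (early under 40%, late over 60%), which makes it late; the place on the way, in per cent of the stretch, is a second measure.

How high is the climb? The calculation finds a barrier that comes to 44.7 kcal/mol in electronic energy above the minimum at the reactant end of the path at ωB97M-V/def2-TZVP//B3LYP-D3(BJ)/def2-SVP in the gas phase, and beside it stands a barrier that comes to 35.9 kcal/mol in electronic energy above the minimum at the reactant end of the path at B3LYP-D3(BJ)/def2-SVP in the gas phase. The blind forecast of 38.0 kcal/mol for the barrier in electronic energy above the minimum at the reactant end of the path at B3LYP-D3(BJ)/def2-SVP in the gas phase turned out 2.1 kcal/mol too high.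

I check C3-N6 and N9-N7 again. At 98% of the stretch of the path in which the bonds change, the electronic energy at B3LYP-D3(BJ)/def2-SVP in the gas phase is 23.4 kcal/mol above the minimum at the reactant end of the path, with C3-N6 at 2.41 Å (bond order 0.07), N9-N7 at 2.50 Å (0.07). The point at 98% of that stretch is not the path's end: its energy stands 8.2 kcal/mol above the minimum at the product end of the path. The whole step has a reaction energy of 15.2 kcal/mol in electronic energy between the minima at the two ends of the path at B3LYP-D3(BJ)/def2-SVP in the gas phase. At this level the step is more uphill than the roughly thermoneutral one that the forecaster expected.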